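Let us put the drawing on the board and read it slowly: `C[Si](C)(C)[c:8]1c(=O)o[cH:6][cH:9][cH:1]1.Br[C:3]#[CH:7]>>C[Si](C)(C)[C@@:8]12C(=O)O[C@@H:6]([CH:9]=[CH:1]1)[C:3](Br)=[CH:7]2`. The ring `C[Si](C)(C)[c:8]1[cH:1][cH:9][cH:6]oc1=O` carries a trimethylsilyl group on C8, the ring carbon bonded to the carbonyl carbon. Its partner, the alkyne `[CH:7]#[C:3]Br`, has bromine on C3 and hydrogen on C7. Two bonds form, C8-C7 and C6-C3. C6 is the ring carbon bonded to the ring oxygen, and it stands across the ring from C8. Meanwhile C1-C9 rises to a double bond, C8-C1 and C9-C6 drop to single bonds, and C3-C7 drops from a triple to a double bond.

Now we write the second ring beside the first, `O=c1o[cH:6][cH:9][cH:1][c:8]1Cl`. It has a chloro group on C8, and we call this reaction the chloro member and the first one the trimethylsilyl member. The alkyne stays the same. So the change sits directly on an atom that gains a bond: in both products C8 holds its group and the new bond to C7.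

What does this exchange do to the barrier? And what do we find at each transition state, at the carbon that carries the group and across the ring from it?

We fix our convention here: barriers are counted from the separated molecules; unless something else is named they are given in electronic energy, in the gas phase, at ωB97M-V/def2-TZVP//B3LYP-D3(BJ)/def2-SVP. Now the barrier itself. Going from the chloro member to the trimethylsilyl member raises the barrier in electronic energy above the separated molecules at ωB97M-V/def2-TZVP//B3LYP-D3(BJ)/def2-SVP in the gas phase by 1.6 kcal/mol, from 21.7 kcal/mol to 23.3 kcal/mol.

The group stands on C8. The bond to ask about next is C8-C7. In the optimised structures, C8-C7 at the transition state of the trimethylsilyl member, 2.35 Å, is longer than that bond at the transition state of the chloro member, 2.31 Å.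

Then we cross the ring to C6-C3, and we also ask how far each new bond has come. We note that bond orders are Wiberg bond orders in the IAO basis, at B3LYP-D3(BJ)/def2-SVP. Setting the two members side by side, the two members are about the same in the C6-C3 distance, the share of its change in bond order that C8-C7 has made and the share of its change in bond order that C6-C3 has made, all at the transition state.

Within each member, how do the two forming distances compare? C8-C7 at the transition state of the chloro member, 2.31 Å, is longer than C6-C3, 2.18 Å, and C8-C7 at the transition state of the trimethylsilyl member, 2.35 Å, is longer than C6-C3, 2.18 Å.

Where do these saddle points sit on the path? In the calculation, the transition state is early in both members.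

Where does the step end? For the two bicyclic products, the reaction energy in electronic energy between the separate, relaxed molecules of the two sides at ωB97M-V/def2-TZVP//B3LYP-D3(BJ)/def2-SVP in the gas phase for the trimethylsilyl member, -42.0 kcal/mol, is higher than that for the chloro member, -43.6 kcal/mol.

We close with the two barriers from the method behind the geometries: the barrier in electronic energy above the separated molecules at B3LYP-D3(BJ)/def2-SVP in the gas phase for the chloro member, 17.3 kcal/mol, is lower than that for the trimethylsilyl member, 18.5 kcal/mol.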